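`c1ccc(O[C:4]2=[CH:7][C@@H:2]3CC[C@H:8]2[C:5]3=[O:3])cc1`

A phenoxy group sits on C4 in the reaction `c1ccc(O[C:4]2=[CH:7][C@@H:2]3CC[C@H:8]2[C:5]3=[O:3])cc1>>[O+:3]#[C-:5].c1ccc(O[C:4]2=[CH:8]CC[CH:2]=[CH:7]2)cc1`, and its oxygen links C4 to an unsubstituted benzene ring. C4 is one end of the carbon-carbon double bond C7-C4 of the reactant, and C7, the other end, carries one hydrogen and is joined to C2. C4 is joined to C8 by a single bond. C2 and C8 each carry one hydrogen, and each is bonded to one of two methylene carbons that are linked to each other. C2, C7, C4, C8 and these two methylene carbons close a six-membered ring. C5 is a ketone carbon: it is doubly bonded to O3 and has C2 and C8 as its two other neighbours, and neither neighbour bears a substituent beyond those named. The reactant is a ketone and, at C4, an enol ether of phenol. In the reaction C2-C5 and C8-C5 both break, and C5 departs with O3 as carbon monoxide, drawn with a triple bond between these two atoms. In the ring, C2-C7 rises to a double bond, C4-C8 rises to a double bond and C7-C4 drops to a single bond. The new organic molecule is a cyclic diene, with C7-C4 as the link between its two double bonds, and C2 and C8 now each bear one hydrogen on a doubly bonded carbon. As drawn, this reaction is a cheletropic loss of carbon monoxide from a cyclic ketone to a diene; a card (a summary in numbers, counted over reactions of one class) of that class is counted over 53 such reactions that we have computed ourselves; without exception they start from a norborn-2-en-7-one with hydrogen or a methoxy, methoxycarbonyl, methyl, phenyl or trifluoromethyl group on a double-bond carbon of the ring; in all they have 14 to 20 non-hydrogen atoms. The card's reactions differ from one another in the group on the other double-bond carbon. At ωB97M-V/def2-TZVP//B3LYP-D3(BJ)/def2-SVP in the gas phase, all energies are electronic; a barrier counts from the minimum at the reactant end of the path. On the card the middle eight tenths of the barriers run from 36.0 kcal/mol to 39.9 kcal/mol, around a median of 37.9 kcal/mol. On its own members, one left out at a time, the card's estimate errs by 1.2 kcal/mol on the mean and stays within two kcal/mol for 81% of them. This reaction's own estimate, made without it, is 37.9 kcal/mol. 36.1 kcal/mol is the barrier from this reaction's own calculation. Held against the range that eight in ten of the card's barriers fill, this barrier lies at its lower edge, within 0.1 kcal/mol of that end. Estimate and calculation lie 1.8 kcal/mol apart, the estimate too high; on the mean the card errs by 1.2 kcal/mol, so this miss is the larger. The two breaking bonds go by length on the card: the shorter of each reaction with the shorter ones, the longer with the longer; at the saddle point, for one breaking bond (C2-C5, set beside the card's shorter ones; the two are equally long here) eight of ten of the card's reactions have 2.03 Å to 2.10 Å, the card estimates 2.07 Å, and the calculation gives 2.10 Å; for the other breaking bond (C8-C5, set beside the card's longer ones) eight of ten of the card's reactions have 2.11 Å to 2.23 Å, the card estimates 2.14 Å, and the calculation gives 2.10 Å.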